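Look with me at what sits on and next to the reacting atoms in this reaction: `[H]/[N:1]=[C:4](\C)N[CH:7]([NH2:5])[CH3:9]>>[H]/[N:5]=[CH:7]/N[C:4](C)([NH2:1])[CH3:9]`. What is called its class here: steps of two public data sets, computed anew, whose bonds form, break and change in order between the same elements and in the same pattern as this one's. Start with C4, as you read it off the drawing. It carries a methyl group and a double bond to N1, and N1 bears one hydrogen. A single bond joins C4 to a bridging nitrogen, which has one hydrogen of its own and links C4 to C7. And what does C7 carry? It has one hydrogen, the methyl carbon C9 and the amino nitrogen N5, whose two hydrogens include H5. What you have in the reactant, then, is an amidine whose bridging nitrogen bears a carbon holding both a methyl group and an amino group.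

Which bonds have to change? You can find that by setting the two drawings side by side. Two bonds break, C7-C9 and N5-H5. Two bonds form, C9-C4 and N1-H5. In the same step, C7-N5 rises to a double bond and C4-N1 drops to a single bond. No bond to the bridging nitrogen is among those that form or break. At the saddle point the reacting atoms form a ring of six atoms: C4, C9, C7, N5, H5 and N1.

And what is new in the product? You again have an amidine, but C7 now bears a hydrogen and a double bond to N5, which has one hydrogen left. C4 now holds two methyl groups and the amino nitrogen N1. On geometries from B3LYP-D3(BJ)/def2-SVP throughout: electronic energies in the gas phase, with barriers from the minimum at the reactant end of the path. At M06-2X/def2-TZVP this step's barrier is 88.8 kcal/mol, at ωB97M-V/def2-TZVP 87.8 kcal/mol: a move by -1.0 kcal/mol. The class's own record, 42 steps computed alike: a median move of +0.7 kcal/mol, eight of ten from -0.6 kcal/mol to +1.6 kcal/mol: this step lies under the lower end of that span. A next step of this class computed alike: its barrier at M06-2X/def2-TZVP plus the class's median, give or take 1.3 kcal/mol, is what to expect at ωB97M-V/def2-TZVP: it held in eight of ten or more of these steps. For this step the sum did not come within the allowance: 89.5 kcal/mol, 1.7 kcal/mol from its barrier at ωB97M-V/def2-TZVP; with nothing added the two barriers lie 1.0 kcal/mol apart; this step is itself among the 42 steps counted.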